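A: The step as drawn: `[CH:8](=[O:9])[C@@H]1[C@@]2(C)[C@@H](C(C)(C)CCC2)CC=C1C=O.C1CCC[CH:4]=[C:3]1[N:7]1CCC[C@H]1[C:2](=O)[OH:11]>>[C@H:4]1([C@@H:8]([OH:9])[C@H]2C(=CC[C@H]3[C@@]2(C)CCCC3(C)C)C=O)CCCC/[C:3]1=[N+:7]1\CCC[C@H]1[C:2]([O-:11])=O`. The forecaster pictured one cyclic event in it. It reasoned that C4 would attack C8 and that H11 would pass from O11 to O9 in that same event.

B: And O9 in that picture?

A: The forecaster reasoned that a neutral enamine adding to the carbonyl would otherwise build an unsupported negative charge on O9. O9 should therefore pull hard on H11 during the approach of C4.

B: What lengths came out of that reasoning?

A: The forecaster expected a long C8-C4 bond at the transition state, with substantial iminium character. It expected H11-O11 to be stretched well beyond its normal length but not fully broken.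

B: And the barrier?

A: The forecaster judged the aldehyde at C8 to be hemmed in by its ring neighbours. It expected this to raise the barrier somewhat. It also expected the pull between the acid and the carbonyl to lower the energy of the transition state against the separated molecules. The attraction between the two large partners should add to that. The forecaster concluded that a positive barrier would remain.

B: Now the calculation. What kind of step does it describe?

A: The drawing shows an addition of a proline enamine to an aldehyde.

B: And what stands behind the numbers?

A: The neural network potential OrbMol v2 supplied geometries and energies. Numbers mean gas-phase electronic energy, measured from the separated molecules, where nothing else is named. GFN2-xTB supplied the Wiberg bond orders. The barrier belongs to a single starting conformer.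

B: How high is the saddle point?

A: The calculation arrives at a barrier of 14.4 kcal/mol. The blind forecast of 5.0 kcal/mol for the barrier lies 9.4 kcal/mol under the calculated value.

B: And the step as a whole?

A: For both sides the computation returns a reaction energy of -10.6 kcal/mol, between the separated, relaxed molecules of the two sides.

B: Then the new carbon-carbon bond.

A: The computed structure has C8-C4 measuring 2.04 Å at the transition state. The forecast of 2.00 Å for C8-C4 is 0.04 Å shorter than the calculated value. Its strength there comes as a bond order of 0.40 for C8-C4. The product shows C8-C4 of length 1.56 Å at the end of the path.

B: What of the bonds around the nitrogen?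

A: Those two bonds show a bond order of 1.35 for C3-C4 in the transition structure and a bond order of 1.35 for N7-C3.

B: And the two bonds to oxygen?

A: Computed, they show a bond order of 1.46 for C8-O9 and a bond order of 1.19 for O11-C2.

B: Where does the proton sit?

A: Toward O9 the computation gives O9-H11 at 1.54 Å at the transition state and a bond order of 0.14 for O9-H11. The product shows an O9-H11 length of 0.98 Å at the end of the path.

B: And on the side of O11?

A: The reactant shows H11-O11 of length 0.99 Å at the reactant end. The saddle point structure has H11-O11 at 1.03 Å in the transition structure, with a bond order of 0.69 for H11-O11. The guess of 1.20 Å for H11-O11 is 0.17 Å longer than the calculated value. The potential was trained to match ωB97M-V with def2-TZVPD. The energy of the saddle point was lowered by three tenths of a kcal/mol, a shift fitted to DFT on steps of this kind.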